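Note to self on this one: start with what the forecaster could see. It had the structures, the bonds that change, the level, the medium and the question asked. It had no number from the calculation, so every energy and every length below was hidden from it.

The step as drawn: `O=[C:2]1[CH:1]=[C:3](C(F)(F)F)[C@H:4]1c1ccncc1>>O=[C:2]=[CH:1]/[C:3](C(F)(F)F)=[CH:4]\c1ccncc1`.

As drawn, from left to right, this step is an electrocyclic ring opening of a cyclobutenone to a vinylketene.

Walking round the ring in the drawing: C2 carries the carbonyl oxygen, C1 carries one hydrogen, C3 carries the trifluoromethyl group, and C4 carries one hydrogen and the pyridyl ring. C1-C3 is the ring double bond, and C4 is bonded back to C2. Now the changes as drawn. C2-C4 breaks. C2-C1 rises to a double bond, C3-C4 rises to a double bond, and C1-C3 drops to a single bond. One bond breaks and none forms between atoms that were apart, so the open chain runs from the oxygen through C2, C1 and C3 to C4. Both groups stay on their carbons.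

Now the forecast, from the structures alone. The forecaster reasoned that the whole event would be the stretching and twisting of a single bond. It expected the pi system to reorganise over the four carbons and the carbonyl oxygen as that bond goes. The pyridyl ring on C4 should conjugate into the developing C3-C4 double bond and ease the transition state. The forecaster assumed that the trifluoromethyl group on C3 would have a modest influence and would raise the barrier slightly. Opening the four-membered ring and gaining a conjugated ketene should push the other way. The forecaster concluded that the two substituent effects would roughly cancel. It reasoned from that balance to a figure for the barrier. It expected the breaking C2-C4 bond to be well stretched at the saddle point and still partly there. It reasoned that the pi reorganisation and the scission would run together. The forecaster pictured a geometry partway between closed ring and open ketene, and it concluded that the transition state should be central.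

Now the calculation. The path runs in one stage, and the saddle point has a single imaginary frequency of 556i cm-1.

Energies next. Energies are given in electronic energy at ωB97M-V/def2-TZVP//B3LYP-D3(BJ)/def2-SVP in the gas phase, unless something else is named, and a barrier is counted from the minimum at the reactant end of the path. Before the barrier itself, a look at the continuum media. Going from the gas phase to the SMD (solvation model based on density) continuum model of acetonitrile at B3LYP-D3(BJ)/def2-SVP, in electronic energy, raises the barrier, counted from the reactant at its lowest located minimum, by 1.2 kcal/mol. Going from the gas phase to the SMD (solvation model based on density) continuum model of toluene at B3LYP-D3(BJ)/def2-SVP, in electronic energy, moves the barrier, counted from the reactant at its lowest located minimum, by 1.0 kcal/mol, which counts as about the same.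

Back to the barrier itself, now across the methods. The barrier in electronic energy above the minimum at the reactant end of the path in the gas phase, always with the saddle point and the minima on both sides as optimised at B3LYP-D3(BJ)/def2-SVP, comes to 24.2 kcal/mol at B3LYP-D3(BJ)/def2-SVP, 28.8 kcal/mol at ωB97X-D/6-311+G(d,p), 29.9 kcal/mol at ωB97X-D/def2-SVP, 28.2 kcal/mol at ωB97X-D/def2-TZVP and 27.7 kcal/mol at ωB97M-V/def2-TZVP. The blind forecast of 31.0 kcal/mol for the barrier in electronic energy above the minimum at the reactant end of the path at ωB97M-V/def2-TZVP//B3LYP-D3(BJ)/def2-SVP in the gas phase lies 3.3 kcal/mol over the calculated value. The two ends of the path are related by a reaction energy in electronic energy between the minima at the two ends of the path at ωB97M-V/def2-TZVP//B3LYP-D3(BJ)/def2-SVP in the gas phase that comes to -5.2 kcal/mol.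

Geometry comes next, with the ring bond that goes. The optimised structures have C2-C4 at 1.59 Å at the reactant end of the path and C2-C4 at 2.14 Å at the transition state. The forecast of 2.15 Å for C2-C4 is 0.01 Å longer than the calculated value and counts as a hit.

For the electronic side, one convention to keep in mind: bond orders are Wiberg bond orders in the IAO basis and charges are IAO charges, at B3LYP-D3(BJ)/def2-SVP. C2 and C4 are the two atoms of the breaking bond. The path begins with a charge of 0.39 e on C2 at the reactant end of the path and a charge of -0.16 e on C4. Next come a charge of 0.43 e on C2 at the transition state and a charge of -0.22 e on C4.

Then the bonds themselves. The ring bond under scission carries a C2-C4 bond order of 0.39, and C2-C4 has made 59% of its change in bond order. Around the rest of the ring, the structure has a C2-C1 bond order of 1.28, a C3-C4 bond order of 1.25 and a C1-C3 bond order of 1.47. On the look of the saddle point as a whole: the blind forecast that the transition state would be central holds: this is a central transition state.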